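Here is the step on the board, and I want you to read it with me: `C[N-:9][N+:8]#[C:1]C(F)(F)F.C[Si](C)(C)[C:5]#[CH:3]>>C[Si](C)(C)[c:5]1[c:1](C(F)(F)F)[n:8][n:9](C)[cH:3]1`. The first thought of a forecaster looking at these structures alone was that N9 should be the electron-rich end of the dipole and C1 its electron-poor end. The step drawn here, read from left to right, is a 1,3-dipolar cycloaddition of a nitrile imine to an alkyne. Partner A is `C[N-:9][N+:8]#[C:1]C(F)(F)F`, which bears C1, N8 and N9, and partner B is `[CH:3]#[C:5][Si](C)(C)C`, which bears C3 and C5.

Now read the labels with care. N9 carries a methyl group, N8 links N9 to C1, and C1 carries the trifluoromethyl group. On the alkyne, C5 carries the trimethylsilyl group and C3 carries a hydrogen. Which bonds must form? Two of them, C1-C5 and N9-C3, and these close a five-membered ring of C1, N8, N9, C3 and C5. You can see that much with no computer at all. Keep your pencil down for a moment and follow what somebody with only this drawing went on to think.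

What would those groups do? The forecaster thought the trifluoromethyl group would drain electron density from the dipole and make C1 strongly electrophilic. It reasoned that the silyl group should polarize the alkyne so that C5 would be the more nucleophilic end. The forecaster assumed the trimethylsilyl group would not force a very long C1-C5 distance. The forecaster judged N9 to be the less reactive terminus, and it expected N9-C3 to stay clearly longer than C1-C5 at the transition state. And the look of that transition state? The forecaster reasoned that an exothermic ring closure should put it early. It inferred a barrier from that, counted from the weakly bound complex of the two partners.

Those were the expectations, and now you get to open the calculation. Take C1-C5 on its own. The optimised structure has C1-C5 at 2.46 Å at the transition state. The forecast of 2.22 Å for C1-C5 proved 0.24 Å too short. What about the other forming bond? In the same structure you find N9-C3 at 2.31 Å. The forecast of 2.48 Å for N9-C3 proved 0.17 Å too long. For scale, look at the product, with C1-C5 at 1.43 Å at the product end of the path and N9-C3 at 1.36 Å.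

How far along is all this in terms of bonding? By bond order is meant the Wiberg bond order in the IAO basis, by charge the IAO charge, at B3LYP-D3(BJ)/def2-SVP. Measured that way, the structure holds a C1-C5 bond order of 0.21 at the transition state and an N9-C3 bond order of 0.21. C1-C5 has made 16% of its change in bond order, and N9-C3 has made 17% of its change in bond order. On average the two forming bonds stand at 16% of their change in bond order. The blind forecast that the transition state would be early holds: the transition state is early. How do the two forming bonds stand to each other? N9-C3 and C1-C5 are about equally far along at the transition state, and the path runs in one stage.

And the bonds inside each partner? Here you read an N8-N9 bond order of 1.53 at the transition state, a C1-N8 bond order of 2.02 and a C5-C3 bond order of 2.66. Has charge crossed from one partner to the other? You see a net charge of 0.02 e on partner A at the transition state and a net charge of -0.02 e on partner B at the transition state.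

Time for energies, and you need the convention. Unless the sentence names something else, read every energy as electronic energy at ωB97M-V/def2-TZVP on geometries from B3LYP-D3(BJ)/def2-SVP in the gas phase and every barrier as measured from the complex of the two partners. Start with the frontier orbitals: which pairing stands closest? The gap from the HOMO of partner B to the LUMO of partner A at B3LYP-D3(BJ)/def2-SVP, 6.0 eV, is smaller than the gap from the HOMO of partner A to the LUMO of partner B at B3LYP-D3(BJ)/def2-SVP, 7.5 eV. What does it cost to bend each partner into shape? The electronic distortion energy of partner A at B3LYP-D3(BJ)/def2-SVP in the gas phase, 9.8 kcal/mol, is larger than that of partner B, 4.9 kcal/mol. And what does the contact pay back? The two distorted partners meet with an electronic interaction energy of -13.7 kcal/mol between the two distorted partners at the transition state at B3LYP-D3(BJ)/def2-SVP in the gas phase. Where does the whole path end? Between its two ends you read a -109.2 kcal/mol reaction energy between the minima at the two ends of the path, in electronic energy at ωB97M-V/def2-TZVP//B3LYP-D3(BJ)/def2-SVP in the gas phase.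

That leaves the height of the climb, the number you came for. The calculation arrives at a barrier that comes to 11.0 kcal/mol above the complex of the two partners, in electronic energy at ωB97M-V/def2-TZVP//B3LYP-D3(BJ)/def2-SVP in the gas phase. The blind forecast of 13.0 kcal/mol for the barrier in electronic energy above the complex of the two partners at ωB97M-V/def2-TZVP//B3LYP-D3(BJ)/def2-SVP in the gas phase proved 2.0 kcal/mol too high, which counts as a hit.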